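Let us put the step on the board: `CC(c1[cH:7][cH:8][c:1](N2C(=C(C#N)C#N)Sc3c2nc(C)nc3N(CC2CC2)CCC)c(c1)Br)C.[CH3:9]>>C1(CC1)CN(CCC)c1c2c(nc(n1)C)N([C:1]1C(=CC(C(C)C)=[CH:7][C@H:8]1[CH3:9])Br)C(S2)=C(C#N)C#N`.

The forecaster reasoned that the new bond at C8 would be paid for with the aromatic character of the ring. In kind, the step is an attack of a small carbon radical on a ring carbon of a six-membered aromatic ring.

Before we go on, let us read the drawing together. The aryl ring of the substrate is joined through C1 to a ring nitrogen. A bromine sits on one neighbour of C1, and C8, bearing a hydrogen, is the other neighbour. C7 lies beyond C8, and the isopropyl group stands on the ring carbon beyond C7. In the product, C8 carries a hydrogen and the methyl carbon C9, and C1 is drawn as the radical centre. So C8-C9 forms, and C1-C8 and C8-C7 each drop to a single bond.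

Now we go back to the forecaster's line of thought. The forecaster expected an exothermic step with a real electronic barrier. It judged that the nitrogen, the bromine and the isopropyl group would lower that barrier only slightly relative to plain benzene. The forecaster reasoned that joining two separated species would lose translational and rotational entropy. It expected that loss to come on top of the electronic barrier in the free energy. The forecaster expected an early transition state because it thought the step exothermic. The forecaster inferred the length of C8-C9 there from radical additions of this kind.

We leave the expectations here and turn to the calculation. Gas-phase free energy (298 K and 1 atm, low modes treated after Grimme) is meant, counted from the isolated molecules. Both geometries and energies stem from OrbMol v2, which is a neural network potential.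

How high is the summit when the methyl radical meets the substrate? The calculation finds a barrier of 20.2 kcal/mol. The blind guess of 17.0 kcal/mol for the barrier lay 3.2 kcal/mol too low. The step also carries a -4.1 kcal/mol reaction energy, between the isolated, relaxed molecules of the two sides. The path was followed from a single initial conformer.

Now we draw the ring around C8 in three pictures, side by side. In the reactant we write C1-C8 measuring 1.38 Å at the start of the path beside C8-C7 measuring 1.38 Å at the path's start. At the transition state we write C1-C8 measuring 1.41 Å at the saddle beside C8-C7 of length 1.41 Å at the transition state. In the product we write C1-C8 measuring 1.50 Å at the product end, C8-C7 measuring 1.49 Å in the path's last minimum and C8-C9 measuring 1.54 Å at the product end.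

Our remaining question is the bond that forms at C8. The transition state shows a C8-C9 distance of 2.18 Å at the saddle point. The guess of 2.28 Å for C8-C9 proved 0.10 Å too long. The potential stands in for ωB97M-V with def2-TZVPD. A fit to DFT on similar steps raised the energy of the separated reactants by four tenths of a kcal/mol.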